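`[H]/N=[CH:9]/[N+:2]([NH-:1])=[CH2:4]`

N1-C9 and C9-N2 are the two bonds at stake in this exam question: which is made, which is broken, and what does each reacting atom bear at the end of `[H]/N=[CH:9]/[N+:2]([NH-:1])=[CH2:4]>>[H]/N=[CH:9]/[NH:1][N:2]=[CH2:4]`? In this step, as in every member of its class, a carbon-nitrogen bond forms and a carbon-nitrogen bond breaks; the members are steps that start from one molecule, all from two public data sets and recomputed here. Of a structure only the changing bonds, and which of them have an atom in common, decide on membership; 9 non-hydrogen atoms is the largest member's size. The reactant is an acyclic molecule of five non-hydrogen atoms, neutral overall, with formal charges of opposite sign on two neighbouring nitrogens. N2 is the branch point, with three non-hydrogen neighbours: N1, C4 and C9. N2 carries the formal positive charge. N1 carries the formal negative charge and one hydrogen. C4 is a methylene end, joined to N2 by a double bond as drawn. C9 bears one hydrogen and a double bond to a further nitrogen, itself capped by a hydrogen; this imine unit is attached through C9 to N2. In the step, C9-N2 breaks and N1-C9 forms: the carbon of the imine unit trades N2 for the adjacent N1 as its nitrogen partner. In the product, N1 bears C9, N2 and its hydrogen, N2 bears N1 and C4 alone, and both nitrogens are formally neutral. Measured from the minimum at the reactant end of the path, the two barriers share one level, B3LYP-D3(BJ)/def2-SVP in the gas phase, which also gave geometries and harmonic frequencies; in this class one molecule passes through the saddle point. A barrier with zero-point energy is the electronic barrier plus the change in the energy that vibrations retain at absolute zero. The electronic barrier of this step, 39.8 kcal/mol, becomes 38.5 kcal/mol with zero-point energy: the correction amounts to -1.3 kcal/mol. The class is counted over 49 steps: their median correction is -2.2 kcal/mol, and four in five of them fall between -3.1 kcal/mol and -1.4 kcal/mol; the step told here lies over that range. A margin of 0.9 kcal/mol around the electronic barrier less 2.2 kcal/mol took in at least four in five of these steps: keep it for a further step. Here: 37.6 kcal/mol with the median correction, 38.5 kcal/mol by the calculation: 0.9 kcal/mol apart, inside the margin; the margin is the longer of that range's two sides from the median, so a step beyond the end nearer the median can still lie inside it.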